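Which bonds change when the hydroperoxy group of this four-carbon chain passes to another carbon, and how high is the barrier of that step?

Look first at the groups that the drawing places on and next to the reacting atoms: `C/[CH:3]=[CH:9]\[CH2:7][O:5]O>>C[CH:3]([O:5]O)[CH:9]=[CH2:7]`. This step is classed by the bonds that change in it: a carbon-oxygen bond forms, a carbon-oxygen bond breaks, a carbon-carbon single bond becomes a double bond and a carbon-carbon double bond becomes a single bond; the other members are steps that start from one molecule, taken from two public data sets and computed anew, that share this pattern. Membership goes by the changing bonds and by which of them share an atom, not by what else the molecule bears; the largest member has 10 non-hydrogen atoms.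

The reactant is an open chain with one double bond, drawn cis, between C3 and C9. C3 bears a methyl group and one hydrogen. C9 bears one hydrogen and is joined to C7, a methylene carbon. C7 carries the hydroperoxy group through O5, and O5 is joined to a further oxygen that ends in a hydrogen. The molecule has no ring and no formal charge. C3 and C7 are both neighbours of C9, so the new carbon partner of O5 lies one atom away from its old one.

Four atoms react: C3, C9, C7 and O5. In this one step the bond C3-O5 forms and C7-O5 breaks. C9-C3 drops to a single bond, and C7-C9 rises to a double bond. At the saddle point these reacting atoms form a ring of four atoms.

The product has a branched carbon at C3, which now bears the hydroperoxy group through O5, next to its methyl group and hydrogen. C7 is now a methylene end, double-bonded to C9.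

The two barriers are taken from the minimum at the reactant end of the path; one level serves throughout, B3LYP-D3(BJ)/def2-SVP, for geometries and harmonic frequencies too; free energies are for an ideal gas at 1 atm, 298.15 K; in this class one molecule passes through the saddle point. Zero-point energy, thermal enthalpy and entropy all change on the way up; the first two changes, and minus the temperature times the third, make the electronic barrier a free energy of activation. This step has an electronic barrier of 51.0 kcal/mol; in free energy it stands at 51.3 kcal/mol: a correction of +0.3 kcal/mol. 284 steps of the class are counted: their median correction is -2.2 kcal/mol, and four of five run from -3.3 kcal/mol to -0.7 kcal/mol; this step's correction lies over that range. On a further step of the class take 2.2 kcal/mol off the electronic barrier and keep a margin of 1.5 kcal/mol: that held in at least four of five counted steps. On this step the rule predicts 48.8 kcal/mol, the calculation finds 51.3 kcal/mol, 2.5 kcal/mol away, outside the margin.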